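`CS[C:6]([O:7][C@H:2](CC=O)[CH2:8]C)=[S:1]`

Start with the groups on the atoms that react. C2 carries O7, one hydrogen and a chain that ends in an aldehyde. Its neighbour C8 carries a methyl group and, among its hydrogens, H8. O7 is joined to C6, which bears a methylthio group and the doubly bonded sulfur S1.

Here is the step as drawn, and you can check each of those groups in it: `CS[C:6]([O:7][C@H:2](CC=O)[CH2:8]C)=[S:1]>>C/[CH:8]=[CH:2]/CC=O.CS[C:6](=[O:7])[SH:1]`. As drawn, from left to right, this step is a Chugaev elimination.

What has to happen? Compare the two sides and you can read it off: H8-S1 forms, while H8-C8 and C2-O7 break. On the right-hand side, C8-C2 rises to a double bond, O7-C6 rises to a double bond and C6-S1 drops to a single bond.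

What would you predict from the drawing alone? Here is how a forecaster went about it. The forecaster reasoned that all three bond changes would belong to one cyclic transition state and that the path should run in a single stage. The forecaster judged C2-O7 to be the weakest link and expected it to change ahead of H8-C8. It reasoned that S1 would be a weak base, so proton transfer to it should lag. The transition state should be central, since the forecaster expected the alkene to be still unformed there. The forecaster inferred its figure for the barrier from a neutral cyclic fragmentation with no charge assistance.

Now take the path from the reactant end. The setting, unless another is named: electronic energy, B3LYP-D3(BJ)/def2-SVP, the gas phase, with a barrier measured from the minimum at the reactant end of the path. The charges are IAO charges and the bond orders are of Wiberg's kind, in the IAO basis.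

Put your eye on C2-O7, H8-C8 and H8-S1: once 2% of the stretch of the path in which the bonds change lies behind, the electronic energy at B3LYP-D3(BJ)/def2-SVP in the gas phase has come to 14.6 kcal/mol above the minimum at the reactant end of the path; H8-S1 measures 2.26 Å (bond order 0.05), H8-C8 measures 1.10 Å (0.89), C2-O7 measures 1.57 Å (0.80).

Where does the transition state lie? The transition state lies at 59% of the stretch of the path in which the bonds change. The blind forecast that the transition state would be central holds: judged by how far the bond changes have come at the transition state, 44% on average (under 40% early, over 60% late), the transition state is central; the per cent of the stretch says where it lies on the way, which is another measure.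

How high is that saddle? The climb to it comes out as a 37.1 kcal/mol barrier above the minimum at the reactant end of the path, in electronic energy at ωB97M-V/def2-TZVP//B3LYP-D3(BJ)/def2-SVP in the gas phase. The path's own profile puts that climb at a 31.6 kcal/mol barrier above the minimum at the reactant end of the path, in electronic energy at B3LYP-D3(BJ)/def2-SVP in the gas phase. The blind forecast of 34.0 kcal/mol for the barrier in electronic energy above the minimum at the reactant end of the path at B3LYP-D3(BJ)/def2-SVP in the gas phase lies 2.4 kcal/mol over the calculated value.

Do the bonds change together or one after the other? Along the path H8-S1 lags behind C2-O7. Bond by bond, C2-O7 has made half of its change by 45% of the stretch of the path in which the bonds change, H8-C8 has made half of its change by 67% of that stretch, and H8-S1 has made half of its change by 68% of that stretch. On the sequence, the blind forecast that C2-O7 would change before H8-C8 along the path holds: along the path C2-O7 changes before H8-C8.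

And how many stages do you count? The forecast that the path would run in one stage holds: the path has a single stage.

Look again at H8-S1, H8-C8 and C2-O7: once 96% of the stretch of the path in which the bonds change lies behind, the electronic energy at B3LYP-D3(BJ)/def2-SVP in the gas phase has come to 17.1 kcal/mol above the minimum at the reactant end of the path; H8-S1 measures 1.37 Å (bond order 0.88), H8-C8 measures 1.89 Å (0.07), C2-O7 measures 2.35 Å (0.04). The path goes on beyond the point at 96% of that stretch: the energy there is still 16.4 kcal/mol above the minimum at the product end of the path. The calculation gives a reaction energy that comes to 0.7 kcal/mol between the minima at the two ends of the path, in electronic energy at B3LYP-D3(BJ)/def2-SVP in the gas phase.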